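How high is the barrier that holds this ring in its chair? The answer begins with the drawing: `O=S(=O)(c1ccc(Cl)cc1)[N:5]1[C@H:3]([c:2]2cccc(F)c2)[CH2:6][CH2:8][CH2:4][C@@H:7]1[CH2:1]O`. OrbMol v2 (a neural network potential) gave energies and coordinates. The ring runs N5-C3-C6-C8-C4-C7 and returns to N5, and these are the atoms that move. No bond forms or breaks: this is a piperidine ring leaving its chair. The carbons C6, C8 and C4 carry hydrogens alone, and the fold of the ring runs through them as well as through the substituted atoms. C3 carries a fluorophenyl ring through C2, with the fluorine meta to that bond. C7 carries a hydroxymethyl group through C1, which ends in a free hydroxyl. N5 carries a sulfonyl group, whose sulfur also holds a chlorophenyl ring with the chlorine para to the sulfur. C3 and C7 both flank N5, which places both carbon substituents beside the sulfonyl group.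

The stereo marks fix the configuration at C3 and C7, yet they leave the shape of the ring open. Do the groups on C3 and C7 stand axial or equatorial at the start? Into which form does the ring go? Does N5 keep its pyramid along the way, and how deep is the pucker at each point? In the chair, C1 on C7 is equatorial and C2 on C3 is equatorial. From the chair the ring passes to a twist-boat. The sum of the three bond angles at N5 reads 352° at the transition state, against about 355° in the chair and about 360° in the twist-boat. The ring's puckering amplitude is 0.58 Å in the chair, 0.61 Å at the transition state and 0.79 Å in the twist-boat.

Numbers mean gas-phase electronic energy, measured from the starting form. Passing the saddle point costs a barrier of 7.6 kcal/mol. The path began from a single starting conformer. The twist-boat sits behind a barrier of 1.8 kcal/mol for the way back. The step ends 5.8 kcal/mol above its start. The potential approximates ωB97M-V in def2-TZVPD. The answer to the opening question is the figure at the saddle point, read on this path from the chair to the twist-boat. Other ways out of this chair, and the other chair, were not computed.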